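Student: In this step, which bonds change, and how high is the barrier?

Tutor: Let us begin with the drawing and read it slowly. `CC[C:5]#[N+:7][S-:1].C[CH:4]=[O:3]>>CC[C:5]1=[N:7][S:1][O:3][C@@H:4]1C` In one partner, C5 carries an ethyl group and is drawn triply bonded to N7. N7 bears the positive formal charge, and it holds S1, which bears the negative formal charge and carries nothing else. In the other partner, C4 carries a methyl group and a hydrogen and is doubly bonded to O3, which carries nothing else.

The right-hand side shows a five-membered ring. Walk round it: S1, O3, C4, C5, N7, and back to S1. The ethyl group still sits on C5, and the methyl group still sits on C4, which now carries four different groups. Two bonds form, C5-C4 and S1-O3, so the ring closes at two places. C4-O3 drops to a single bond, and C5-N7 is drawn triple on the left and double on the right.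

As drawn, from left to right, this step is a 1,3-dipolar cycloaddition of a nitrile sulfide to a carbonyl group. This way round is one of two ways in which these two partners could add; calculation alone does not settle which way such partners take in an experiment.

Before we follow the atoms, two conventions. The setting, unless another is named: electronic energy, B3LYP-D3(BJ)/def2-SVP, the gas phase, with a barrier measured from the complex of the two partners. Charges are IAO charges and bond orders are Wiberg bond orders in the IAO basis.

Now watch the two pairs that must join, C5 with C4 and S1 with O3. How far apart are they near the start of the stretch, and what is the energy there? At 1% of the stretch of the path in which the bonds change, the electronic energy at B3LYP-D3(BJ)/def2-SVP in the gas phase is 11.3 kcal/mol above the complex of the two partners, with C5-C4 at 2.60 Å (bond order 0.05), S1-O3 at 2.87 Å (0.04).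

Where does the transition state lie? The transition state lies at 49% of the stretch of the path in which the bonds change.

How far have the two forming bonds come by then, and does that count as early or late? Early or late is judged here by the bond orders: on average the two forming bonds have come 39% of their way at the transition state (early under 40%, late over 60%), which makes it early; the place on the way, in per cent of the stretch, is a second measure.

How high is that saddle point? The calculation finds a barrier that comes to 22.7 kcal/mol above the complex of the two partners, in electronic energy at B3LYP-D3(BJ)/def2-SVP in the gas phase. Beside it stands a barrier that comes to 26.1 kcal/mol above the complex of the two partners, in electronic energy at ωB97M-V/def2-TZVP//B3LYP-D3(BJ)/def2-SVP in the gas phase.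

The path has a single stage. Now look again at C5-C4 and S1-O3. At 99% of the stretch of the path in which the bonds change, the electronic energy at B3LYP-D3(BJ)/def2-SVP in the gas phase is 1.5 kcal/mol below the complex of the two partners, with C5-C4 at 1.55 Å (bond order 0.95), S1-O3 at 1.92 Å (0.77).

At 99% of that stretch the path is not yet at its end: the energy there lies 5.4 kcal/mol above the minimum at the product end of the path. The calculation gives a reaction energy that comes to -6.9 kcal/mol between the minima at the two ends of the path, in electronic energy at B3LYP-D3(BJ)/def2-SVP in the gas phase. This step's reaction energy is better taken from ωB97M-V/def2-TZVP, which on the same geometries gives -18.4 kcal/mol.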